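`C=[C:8](C)[C:7](=[O:3])[N:1](C)C`

The bonds to track are N1-C8, C7-C8, N1-C7 and C7-O3, all in this drawing: `C=[C:8](C)[C:7](=[O:3])[N:1](C)C>>[O+:3]#[C-:7].C=[C:8](C)[N:1](C)C`. What changes in this step is this: a carbon-nitrogen bond forms, a carbon-carbon bond breaks, a carbon-nitrogen bond breaks and a carbon-oxygen double bond becomes a triple bond; the class of this step holds steps that start from one molecule, taken from a public data set and computed anew, that share one pattern of such changes with it. In the steps of one class the same bonds change and the same ones share an atom; the members have at most 10 non-hydrogen atoms.

Note to self, start with the reactant: one amide molecule, nothing else involved. C7 is the carbonyl carbon. It carries O3 through a double bond and has single bonds to N1 and to C8. N1 is the amide nitrogen and bears two methyl groups. C8 is an alkene carbon: it bears a methyl group and is double-bonded to an unlabelled terminal methylene carbon. C7 is the atom linking N1 and C8 in the drawing. C7-C8 breaks and N1-C7 breaks, which takes C7 out of the chain, and N1-C8 forms between its two former neighbours. At the saddle point N1, C7 and C8 make up a three-membered ring, and O3 lies outside it. Two molecules come out. One is carbon monoxide, with a triple bond between C7 and O3, a formal positive charge on O3 and a formal negative charge on C7. The other is an enamine, whose new feature is N1 bonded directly to the alkene carbon C8.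

The two barriers are taken from the minimum at the reactant end of the path; one level serves throughout, B3LYP-D3(BJ)/def2-SVP in the gas phase, for geometries and harmonic frequencies too; in this class one molecule passes through the saddle point. The zero-point energy is the vibrational energy left at absolute zero; the saddle point's share less the starting point's is added to the electronic barrier. This step's barrier is 95.8 kcal/mol in electronic energy and 92.8 kcal/mol with zero-point energy: a correction of -3.0 kcal/mol. Over 61 counted steps of the class: a median correction of -3.0 kcal/mol, -3.6 kcal/mol to -2.3 kcal/mol for four in five; this step's correction lies inside that range. Taking 3.0 kcal/mol off the electronic barrier of each of these steps gave the one with zero-point energy to within 0.7 kcal/mol in at least four cases in five: the margin to keep. For this step the median correction gives 92.8 kcal/mol, the computed barrier 92.8 kcal/mol: a gap of 0.0 kcal/mol, inside the margin.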